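`Cc1ccc(/[CH:4]=[CH:8]/[CH2:6][O:5][CH:3]=[CH2:7])cc1`

A: Start with the bonds. C7-C4 forms and O5-C6 breaks. Those are the two events that turn `Cc1ccc(/[CH:4]=[CH:8]/[CH2:6][O:5][CH:3]=[CH2:7])cc1` into `Cc1ccc([C@@H:4]([CH2:7][CH:3]=[O:5])[CH:8]=[CH2:6])cc1`.

B: And the bonds in between?

A: Read them off the drawings. C3-O5 rises to a double bond, and C6-C8 rises to a double bond. C7-C3 drops to a single bond, and C8-C4 drops to a single bond. The vinyl ether end becomes an aldehyde, and C4, the carbon that carries the tolyl ring, becomes a stereocentre.

B: Six labelled atoms, then. What shape do they take at the saddle point?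

A: There the reacting atoms form a ring of six atoms, a chair. The saddle point and the minima on both sides were optimised at B3LYP-D3(BJ)/def2-SVP in the gas phase. Every other level is a single point on those geometries.

B: Then my questions are these. How high is the barrier at the geometry's own level? What does each other level give for it? Which way does each shift go, and by how much?

A: A convention before any energy: energies are given in electronic energy at B3LYP-D3(BJ)/def2-SVP in the gas phase, unless something else is named, and a barrier is counted from the reactant at its lowest located minimum.

B: Good. Now the barriers, one after another.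

A: In the calculation, the barrier in electronic energy above the reactant at its lowest located minimum in the gas phase, always with the saddle point and the minima on both sides as optimised at B3LYP-D3(BJ)/def2-SVP, comes to 27.9 kcal/mol at B3LYP-D3(BJ)/def2-SVP, 25.6 kcal/mol at B3LYP-D3(BJ)/6-31G(d), 25.6 kcal/mol at B3LYP-D3(BJ)/def2-TZVP, 35.3 kcal/mol at ωB97X-D/def2-SVP and 33.3 kcal/mol at ωB97X-D/def2-TZVP.

B: And the reaction energies?

A: The geometry's own level comes with a -10.0 kcal/mol reaction energy in electronic energy between the separate, relaxed molecules of the two sides at B3LYP-D3(BJ)/def2-SVP in the gas phase. With the next basis set the result is a -11.4 kcal/mol reaction energy in electronic energy between the separate, relaxed molecules of the two sides at B3LYP-D3(BJ)/6-31G(d)//B3LYP-D3(BJ)/def2-SVP in the gas phase. The third basis set yields a -10.6 kcal/mol reaction energy in electronic energy between the separate, relaxed molecules of the two sides at B3LYP-D3(BJ)/def2-TZVP//B3LYP-D3(BJ)/def2-SVP in the gas phase.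

B: And with the second functional?

A: Its two levels give a -12.7 kcal/mol reaction energy in electronic energy between the separate, relaxed molecules of the two sides at ωB97X-D/def2-SVP//B3LYP-D3(BJ)/def2-SVP in the gas phase and a -13.1 kcal/mol reaction energy in electronic energy between the separate, relaxed molecules of the two sides at ωB97X-D/def2-TZVP//B3LYP-D3(BJ)/def2-SVP in the gas phase.

B: Now the shifts of the barrier, in the same order of levels.

A: Set against B3LYP-D3(BJ)/def2-SVP, B3LYP-D3(BJ)/6-31G(d)//B3LYP-D3(BJ)/def2-SVP lowers the barrier, counted from the reactant at its lowest located minimum, by 2.3 kcal/mol, both in electronic energy in the gas phase. Set against B3LYP-D3(BJ)/def2-SVP, B3LYP-D3(BJ)/def2-TZVP//B3LYP-D3(BJ)/def2-SVP lowers the barrier, counted from the reactant at its lowest located minimum, by 2.3 kcal/mol, both in electronic energy in the gas phase.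

B: That leaves the two levels of the other functional.

A: Set against B3LYP-D3(BJ)/def2-SVP, ωB97X-D/def2-SVP//B3LYP-D3(BJ)/def2-SVP raises the barrier, counted from the reactant at its lowest located minimum, by 7.4 kcal/mol, both in electronic energy in the gas phase. Set against B3LYP-D3(BJ)/def2-SVP, ωB97X-D/def2-TZVP//B3LYP-D3(BJ)/def2-SVP raises the barrier, counted from the reactant at its lowest located minimum, by 5.4 kcal/mol, both in electronic energy in the gas phase.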